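`F/[CH:5]=[CH:7]/[CH:8]=[CH2:1].C[C:2](C)=[CH:4]C(=O)C(F)(F)F`

Look with me at the ring of six reacting atoms at the saddle point, C1, C8, C7, C5, C2 and C4, in this reaction: `F/[CH:5]=[CH:7]/[CH:8]=[CH2:1].C[C:2](C)=[CH:4]C(=O)C(F)(F)F>>C[C:2]1(C)[C@@H:5](F)[CH:7]=[CH:8][CH2:1][C@H:4]1C(=O)C(F)(F)F`. The step drawn here, read from left to right, is a Diels-Alder reaction. What can you read off the drawing? C5 bears the fluorine, C2 bears two methyl groups, and C4 bears the trifluoroacetyl group. C1-C4 forms and C5-C2 forms. C4-C2 drops to a single bond. In the other partner, C1-C8 and C7-C5 each drop to a single bond, and C8-C7 rises to a double bond. The saddle point has the endo shape, and in it the carbonyl of the trifluoroacetyl group is s-cis to the reacting C4-C2 double bond.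

Where do the structures come from? The saddle point and the minima on both sides were optimised at B3LYP-D3(BJ)/def2-SVP, and every other level in this talk is a single point on those structures. Three questions stand open. How high is the barrier at each level? What reaction energy does each level give? And how far does each barrier lie from the barrier at the level of the geometry?

Here the level is B3LYP-D3(BJ)/def2-SVP in the gas phase, energies are told in electronic energy and a barrier is measured from the separated molecules, save where something else is named. Start there: the calculation arrives at a barrier that comes to 12.6 kcal/mol above the separated molecules, in electronic energy at B3LYP-D3(BJ)/def2-SVP in the gas phase. Across the whole step you get a reaction energy of -39.6 kcal/mol between the separate, relaxed molecules of the two sides, in electronic energy at B3LYP-D3(BJ)/def2-SVP in the gas phase.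

Now keep the structures and take another basis set. Here you meet a barrier that comes to 12.1 kcal/mol above the separated molecules, in electronic energy at B3LYP-D3(BJ)/6-31G(d)//B3LYP-D3(BJ)/def2-SVP in the gas phase. The whole step carries a reaction energy of -39.8 kcal/mol between the separate, relaxed molecules of the two sides, in electronic energy at B3LYP-D3(BJ)/6-31G(d)//B3LYP-D3(BJ)/def2-SVP in the gas phase. And the shift? From B3LYP-D3(BJ)/def2-SVP to B3LYP-D3(BJ)/6-31G(d)//B3LYP-D3(BJ)/def2-SVP the barrier, counted from the separated molecules, moves by 0.5 kcal/mol: the two values count as about the same; both barriers are in electronic energy in the gas phase.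

Next comes a third basis set on those structures. What do you find? The calculation yields a barrier that comes to 18.3 kcal/mol above the separated molecules, in electronic energy at B3LYP-D3(BJ)/def2-TZVP//B3LYP-D3(BJ)/def2-SVP in the gas phase. For the step as a whole, the figure is a reaction energy of -30.8 kcal/mol between the separate, relaxed molecules of the two sides, in electronic energy at B3LYP-D3(BJ)/def2-TZVP//B3LYP-D3(BJ)/def2-SVP in the gas phase. How large is the shift here? From B3LYP-D3(BJ)/def2-SVP to B3LYP-D3(BJ)/def2-TZVP//B3LYP-D3(BJ)/def2-SVP the barrier, counted from the separated molecules, rises by 5.7 kcal/mol; both barriers are in electronic energy in the gas phase.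

Last, take the level with both another functional and another basis set; the structures stay as they were. You now read a barrier that comes to 20.1 kcal/mol above the separated molecules, in electronic energy at ωB97X-D/6-311+G(d,p)//B3LYP-D3(BJ)/def2-SVP in the gas phase. The step overall comes with a reaction energy of -42.6 kcal/mol between the separate, relaxed molecules of the two sides, in electronic energy at ωB97X-D/6-311+G(d,p)//B3LYP-D3(BJ)/def2-SVP in the gas phase. And the final shift? From B3LYP-D3(BJ)/def2-SVP to ωB97X-D/6-311+G(d,p)//B3LYP-D3(BJ)/def2-SVP the barrier, counted from the separated molecules, rises by 7.5 kcal/mol; both barriers are in electronic energy in the gas phase.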